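Which bonds change in the step `CN(O)[C:7](N)([OH:6])[CH2:5]O>>O[CH3:5].CN(O)[C:7](N)=[O:6]`, and how high is its barrier?

C7 in the reactant `CN(O)[C:7](N)([OH:6])[CH2:5]O` is a saturated carbon that bears four different groups: a hydroxyl group made up of O6 and H6, an amino group, a nitrogen carrying a methyl group and a hydroxyl group, and a hydroxymethyl group whose carbon is C5. Three of the atoms bonded to C7 are heteroatoms, namely two nitrogens and O6, and the remaining one is C5. C5 is a methylene carbon, bonded to C7 and to the oxygen of its own hydroxyl group. H6 is bonded to O6, and the drawn reactant has the chain H6, O6, C7, C5 running through its reacting atoms. Its class: steps of two public data sets, computed anew, in which bonds between the same elements form, break and change their order in the same pattern.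

One bond forms and two break in this step: C5-H6 forms, O6-H6 breaks and C7-C5 breaks. C7-O6 rises to a double bond. At the saddle point the reacting atoms C7, C5, H6 and O6 form a ring of four atoms. The bonds from C7 to its two nitrogens stay as drawn, and so does the bond from C5 to its hydroxyl oxygen. One reactant molecule gives two product molecules. The fragment with C5 is methanol, `[CH3:5]O`, in which C5 now bears three hydrogens, the former H6 among them. The fragment with C7 is the substituted urea `CN(O)[C:7](N)=[O:6]`, in which C7 now bears a carbonyl oxygen, O6, between its two nitrogens.

Electronic energies in the gas phase, barriers from the minimum at the reactant end of the path; both levels on geometries from B3LYP-D3(BJ)/def2-SVP. At B3LYP/def2-SVP this step's barrier is 70.9 kcal/mol, at B3LYP-D3(BJ)/def2-SVP 70.7 kcal/mol: a move by -0.2 kcal/mol. Among the 194 steps of its class computed alike the median move is 0.0 kcal/mol; between -0.4 kcal/mol and +0.4 kcal/mol lie eight of ten: this step lies inside that span. The class's median move, 0.0 kcal/mol, is small: what counts on a next step of this class computed alike is the allowance: the barrier at B3LYP/def2-SVP with the median added came within 0.4 kcal/mol of the barrier at B3LYP-D3(BJ)/def2-SVP in eight of ten or more of these steps. For this step the sum is 70.9 kcal/mol and the barrier at B3LYP-D3(BJ)/def2-SVP 70.7 kcal/mol: 0.2 kcal/mol apart, within the allowance; taken as it is, the barrier at B3LYP/def2-SVP misses that at B3LYP-D3(BJ)/def2-SVP by 0.2 kcal/mol; this step is itself among the 194 steps counted.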